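`C[Si](C)(C)[CH:7]=[N+:3]=[N-:4].C[C:2]1=[CH:8]C1`

A trimethylsilyl group and one hydrogen sit on C7, the diazo carbon of `C[Si](C)(C)[CH:7]=[N+:3]=[N-:4]`, and C7 is bonded to N3, which in turn is bonded to the end nitrogen N4. A methyl group sits on C2 of `C[C:2]1=[CH:8]C1`, a three-membered ring with a double bond between C2 and C8; C8 carries one hydrogen, and the ring's methylene carbon joins both of them. The product side is `C[Si](C)(C)[C@H:7]1[N:3]=[N:4][C@@:2]2(C)C[C@@H:8]12`. The step drawn here, read from left to right, is a 1,3-dipolar cycloaddition of a diazo compound to an alkene.

On the left stand two separate molecules: the diazo compound, with a formal plus charge on N3 and a formal minus charge on N4, and the methylcyclopropene, with no formal charges. On the right stands one bicyclic molecule with no formal charges. Its five-membered ring runs through C7, N3, N4, C2 and C8, with a nitrogen-nitrogen double bond in it, and this ring shares the C8-C2 edge with the three-membered ring. Two bonds are new: C7-C8 and N4-C2. C7-N3 drops to a single bond, and C8-C2 drops to a single bond. C7, C2 and C8 are drawn with defined stereochemistry in the product.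

By reaction energy is meant the difference between the separate, relaxed molecules of the two sides; the comparison is of electronic energies in the gas phase; both levels are run on one set of geometries, from B3LYP-D3(BJ)/def2-SVP. For this step the calculation gives a reaction energy of -43.7 kcal/mol at B3LYP/def2-SVP and of -51.9 kcal/mol at B3LYP-D3(BJ)/def2-SVP, a shift of -8.2 kcal/mol. Among the 719 steps counted for this class, the shift has a median of -7.8 kcal/mol, eight of ten from -9.7 kcal/mol to -6.3 kcal/mol; among those counted, this step lies inside that span. On a further step of the class, the estimate of the reaction energy at B3LYP-D3(BJ)/def2-SVP is the value at B3LYP/def2-SVP less 7.8 kcal/mol, give or take 1.9 kcal/mol, as far as that span reaches from the median; the margin is on the shift between the two levels alone, not on how accurate either level is. For this step the rule yields -43.7 kcal/mol less 7.8 kcal/mol, that is -51.5 kcal/mol; at B3LYP-D3(BJ)/def2-SVP the calculation gives -51.9 kcal/mol, 0.4 kcal/mol away, inside the margin.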